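`C/[C:5](N)=[N:6]/[C:9](O)=[C:3](\C)O`

Reading the drawing the way I read any substrate, I look at what hangs on each carbon of the chain: C5 carries a methyl group and an amino group, C9 carries a hydroxyl group, and C3 carries a methyl group and a hydroxyl group, in the reaction `C/[C:5](N)=[N:6]/[C:9](O)=[C:3](\C)O>>C[C:5]1(N)[N:6]=[C:9](O)[C:3]1(C)O`. A carbon-carbon bond forms, a carbon-nitrogen single bond becomes a double bond, a carbon-carbon double bond becomes a single bond and a carbon-nitrogen double bond becomes a single bond: this step and the other members of its class, steps that start from one molecule, taken from a public data set and computed anew, share this pattern of bonds. Membership goes by the changing bonds and by which of them share an atom, not by what else the molecule bears; the largest member has 10 non-hydrogen atoms. The starting material is one open chain with no ring in it. Its backbone runs from C5 through N6 and C9 to C3, with a double bond between C5 and N6, a single bond between N6 and C9, and a double bond between C9 and C3. The amino group sits on the carbon of the carbon-nitrogen double bond, which makes that end an amidine. The other double bond has a hydroxyl group at each of its ends, and N6 bears no substituent. The two ends of the backbone meet: C3-C5 forms. In the same step C9-C3 drops to a single bond, C9-N6 rises to a double bond and C5-N6 drops to a single bond. The product `C[C:5]1(N)[N:6]=[C:9](O)[C:3]1(C)O` is a ring of four atoms whose one double bond lies between C9 and N6, and C5 and C3 each now have four non-hydrogen neighbours, two of them in the ring. The geometries come from B3LYP-D3(BJ)/def2-SVP; the barriers, electronic energies in the gas phase, count from the minimum at the reactant end of the path. This step's barrier is 43.0 kcal/mol at B3LYP-D3(BJ)/def2-SVP and 43.7 kcal/mol at ωB97M-V/def2-TZVP: it moves by +0.7 kcal/mol. That move has a median of -0.8 kcal/mol in its class (289 steps computed alike) and runs from -3.4 kcal/mol to +0.7 kcal/mol in eight of ten: this step lies at the upper edge of that span. The class moves by -0.8 kcal/mol in the median, by less than its allowance; on a single step the median may help or not; what carries over to a next step computed alike is the barrier at B3LYP-D3(BJ)/def2-SVP plus the class's median, with an allowance of 2.6 kcal/mol, as an estimate of the barrier at ωB97M-V/def2-TZVP: eight of ten or more of the counted steps lay inside. Two distances for this step: 0.7 kcal/mol between its barriers at B3LYP-D3(BJ)/def2-SVP and at ωB97M-V/def2-TZVP as they stand, 1.5 kcal/mol once the median is added (42.2 kcal/mol): the latter is within the allowance; here the barrier at B3LYP-D3(BJ)/def2-SVP taken as it is lies nearer than the sum. This step belongs to the 289 steps counted.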